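Start with the drawing: `c1oc2c(cc(c(c2)[C@@H](C)CC/[CH:3]=[N:8]/c2ccc(F)cc2)C)c1C.[C:6]([C@H]1[N:2](CCC1)/[CH:5]=[CH:7]/C)([OH:9])=O>>c1(c2cc(c(cc2oc1)[C@H](CC[C@H:3]([NH:8]c1ccc(F)cc1)[C@@H:7](C)/[CH:5]=[N+:2]1/CCC[C@H]1[C:6](=O)[O-:9])C)C)C`. What sits on the reacting atoms? In the imine, C3 carries one hydrogen and an alkyl chain, and N8 carries a para-fluorophenyl ring. In the enamine, C7 carries a methyl group and is double-bonded to C5. C5 is bonded to N2, and the ring carbon next to N2 bears the acid group, with H9 on O9. What must change as drawn? C3-C7 forms, N8-H9 forms, and H9-O9 breaks. In the product, C3-N8 and C5-C7 are single bonds, N2-C5 is a double bond, N2 bears a positive charge and O9 a negative one.

What happens here is an addition of a proline enamine to an imine.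

What might structures alone suggest? The forecaster judged the imine fairly electrophilic and the enamine strongly donating. It reasoned that the acid would activate the imine as the new bond formed. The forecaster assumed that the two molecules would gain substantial attraction on meeting, from contact between the acid and N8 and from dispersion. It expected the intrinsic climb from that pair to be of similar size or slightly larger. The forecaster concluded that the saddle point should lie above the isolated molecules. For the reaction energy, the forecaster reasoned that trading a pi bond for a carbon-carbon sigma bond would bring stabilisation. It thought that an iminium carboxylate product would be disfavoured and would return some of that gain. It expected the tight ion pair and contact between the new amine hydrogen and the carboxylate to offset some of that cost. The step should then be downhill.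

What has to be known next is how high the saddle point stands, and on what scale. Gas-phase electronic energy is meant, counted from the isolated molecules, save where noted. OrbMol v2 (a neural network potential) produced both energies and geometries.

The computation yields a barrier of 2.1 kcal/mol above the separate molecules, in electronic energy. The blind forecast of 4.0 kcal/mol for the barrier in electronic energy above the isolated molecules ended up 1.9 kcal/mol too high. The barrier rests on one initial conformer.

Is one kind of energy enough? The treatment of low modes after Grimme gives each vibration an entropy between that of a harmonic oscillator and that of a free rotor, the softer the vibration the closer to the rotor, while zero-point energy and enthalpy stay harmonic. In free energy (low modes treated after Grimme, at 298 K and 1 atm), the barrier counted from the separate molecules stands 16.7 kcal/mol higher than in electronic energy. The saddle point then stands at a barrier of 18.8 kcal/mol above the separated molecules, in free energy.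

And where does the count begin? Counting from the partners' complex instead of the isolated molecules puts 11.9 kcal/mol on the electronic barrier. The second count gives a barrier of 14.0 kcal/mol above the partners' complex, in electronic energy. Its free-energy counterpart is a barrier of 15.4 kcal/mol above the partners' complex, in free energy.

Where does the step lead? This step has a reaction energy of -14.1 kcal/mol between the isolated, relaxed molecules of both sides, in electronic energy. The blind guess of -11.0 kcal/mol for the reaction energy in electronic energy between the isolated, relaxed molecules of the two sides was 3.1 kcal/mol too high. This step shows a reaction energy of -2.2 kcal/mol between the minima at either end (a count that starts at the reactant complex), in electronic energy. The potential mimics ωB97M-V with def2-TZVPD. To agree with DFT on steps of this kind, the energy of the saddle point was lowered by three tenths of a kcal/mol.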